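Let us look at what sits on the reacting atoms. On the board we have `CC(C)/[CH:5]=[S+:7]/[O-:3]`: C5 carries an isopropyl group and one hydrogen, S7 joins it to O3, and the formal charges stand plus on S7 and minus on O3. Beside it stands `[CH2:9]=[CH:6]c1cccs1`: C6 carries a thienyl ring, and C9 is the methylene end of the vinyl group. With labels, the whole step reads `CC(C)/[CH:5]=[S+:7]/[O-:3].c1csc([CH:6]=[CH2:9])c1>>CC(C)[C@H:5]1[S:7][O:3][CH2:9][C@@H:6]1c1cccs1`.

As drawn, from left to right, this step is a 1,3-dipolar cycloaddition of a sulfine (a thiocarbonyl oxide) to an alkene.

The new bonds are C5-C6 and O3-C9, and the product holds a ring of five atoms: C5, S7, O3, C9 and C6. C5-S7 drops to a single bond, and C6-C9 drops to a single bond.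

How high should the climb be? The forecaster reasoned that the carbon-sulfur pi bond would be weak and easily broken. It thought that a dipole of this sort would be a reactive one. The forecaster expected the conjugated, electron-rich alkene to bring the barrier down further. And how much energy should the ring release? The forecaster reasoned that two sigma bonds replacing two pi bonds would make the step strongly downhill. It argued that the weak sulfur-oxygen single bond and the lost conjugation between the vinyl group and the thienyl ring would trim that gain.

Now we need a convention for our numbers. Unless something else is named, an energy here is an electronic energy at ωB97M-V/def2-TZVP on geometries from B3LYP-D3(BJ)/def2-SVP in the gas phase, and a barrier is counted from the separated molecules. This step's numbers are for its exo transition state, which lies above the endo one. For this saddle point the calculation arrives at a barrier in electronic energy above the separated molecules at ωB97M-V/def2-TZVP//B3LYP-D3(BJ)/def2-SVP in the gas phase that comes to 20.2 kcal/mol. The blind forecast of 13.0 kcal/mol for the barrier in electronic energy above the separated molecules at ωB97M-V/def2-TZVP//B3LYP-D3(BJ)/def2-SVP in the gas phase lies 7.2 kcal/mol under the calculated value.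

Where do we put the zero? The separated molecules are one choice, and the complex of the two partners is another. The second zero brings us to a barrier in electronic energy above the complex of the two partners at ωB97M-V/def2-TZVP//B3LYP-D3(BJ)/def2-SVP in the gas phase that comes to 25.8 kcal/mol. Counted from the complex of the two partners the barrier in electronic energy at B3LYP-D3(BJ)/def2-SVP in the gas phase is 8.8 kcal/mol higher than counted from the separated molecules. The depth of the complex is no sharp number here: in a double-zeta basis close partners borrow each other's basis functions, and that lowers both the complex and the transition state by a few kcal/mol against the separated molecules.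

Now we turn to the level of theory. With the saddle point and the minima on both sides kept as optimised at B3LYP-D3(BJ)/def2-SVP, the barrier in electronic energy above the separated molecules in the gas phase comes to 8.3 kcal/mol at B3LYP-D3(BJ)/def2-SVP, 19.7 kcal/mol at B3LYP/6-31G(d), 20.2 kcal/mol at M06-2X/def2-TZVP, 13.6 kcal/mol at ωB97X-D/def2-SVP and 20.2 kcal/mol at ωB97M-V/def2-TZVP.

Each shift gets its own line on the board. In electronic energy in the gas phase, the change from B3LYP-D3(BJ)/def2-SVP to B3LYP/6-31G(d)//B3LYP-D3(BJ)/def2-SVP raises the barrier, counted from the separated molecules, by 11.4 kcal/mol. In electronic energy in the gas phase, the change from B3LYP-D3(BJ)/def2-SVP to M06-2X/def2-TZVP//B3LYP-D3(BJ)/def2-SVP raises the barrier, counted from the separated molecules, by 11.9 kcal/mol. In electronic energy in the gas phase, the change from B3LYP-D3(BJ)/def2-SVP to ωB97X-D/def2-SVP//B3LYP-D3(BJ)/def2-SVP raises the barrier, counted from the separated molecules, by 5.3 kcal/mol.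

The last entries on the board come in two pairs. Going from the gas phase to a conductor-like polarizable continuum model of toluene at B3LYP-D3(BJ)/def2-SVP, in electronic energy, raises the barrier, counted from the separated molecules, by 1.6 kcal/mol, and going from the gas phase to the SMD (solvation model based on density) continuum model of toluene at B3LYP-D3(BJ)/def2-SVP, in electronic energy, raises the barrier, counted from the separated molecules, by 1.8 kcal/mol. Here is the second pair. Going from the gas phase to a conductor-like polarizable continuum model of acetonitrile at B3LYP-D3(BJ)/def2-SVP, in electronic energy, raises the barrier, counted from the separated molecules, by 2.9 kcal/mol, and going from the gas phase to the SMD (solvation model based on density) continuum model of acetonitrile at B3LYP-D3(BJ)/def2-SVP, in electronic energy, raises the barrier, counted from the separated molecules, by 2.6 kcal/mol.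

Now to where the step leads. The step ends in a -33.1 kcal/mol reaction energy in electronic energy between the separate, relaxed molecules of the two sides at ωB97M-V/def2-TZVP//B3LYP-D3(BJ)/def2-SVP in the gas phase. The blind forecast of -30.0 kcal/mol for the reaction energy in electronic energy between the separate, relaxed molecules of the two sides at ωB97M-V/def2-TZVP//B3LYP-D3(BJ)/def2-SVP in the gas phase lies 3.1 kcal/mol over the calculated value. The path carries a -27.3 kcal/mol reaction energy in electronic energy between the minima at the two ends of the path at ωB97M-V/def2-TZVP//B3LYP-D3(BJ)/def2-SVP in the gas phase. We also have a -32.0 kcal/mol reaction energy in electronic energy between the minima at the two ends of the path at B3LYP-D3(BJ)/def2-SVP in the gas phase.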